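`[CH:2]#[N+:6][NH-:7].C/[CH:8]=[CH:1]/C`

Two bonds have to be made, C2-C8 and N7-C1, and you can read both off the reaction: `[CH:2]#[N+:6][NH-:7].C/[CH:8]=[CH:1]/C>>C[C@@H:8]1[CH:2]=[N:6][NH:7][C@H:1]1C`. The step drawn here, read from left to right, is a 1,3-dipolar cycloaddition of a nitrile imine to an alkene. What do you have on the left? The nitrile imine `[CH:2]#[N+:6][NH-:7]` is a chain of three atoms: C2 carries one hydrogen and is triple-bonded to N6, which has a formal positive charge, and N7 carries one hydrogen and a formal negative charge. The alkene `C/[CH:8]=[CH:1]/C` has its double bond between C8 and C1, with one methyl group and one hydrogen on each of these carbons, the two methyl groups drawn trans. And on the right? The product `C[C@@H:8]1[CH:2]=[N:6][NH:7][C@H:1]1C` is one neutral molecule, a five-membered ring of C8, C2, N6, N7 and C1. What is lost? C2-N6 drops to a double bond, and C8-C1 drops to a single bond. C8 and C1 are drawn as stereocentres in the product, each bearing a methyl group. By reaction energy is meant the difference between the separate, relaxed molecules of the two sides; both levels are run on one set of geometries, from B3LYP-D3(BJ)/def2-SVP; the comparison is of electronic energies in the gas phase. For this step the calculation gives a reaction energy of -62.3 kcal/mol at B3LYP-D3(BJ)/def2-SVP and of -67.7 kcal/mol at ωB97M-V/def2-TZVP, a shift of -5.4 kcal/mol. Within the class, over 323 counted steps, shifts run from -6.4 kcal/mol to -2.9 kcal/mol in eight cases of ten, with a median of -5.1 kcal/mol; this step, one of those counted, lies inside that span. With a further step of this class in hand, its reaction energy at B3LYP-D3(BJ)/def2-SVP less 5.1 kcal/mol stands for the one at ωB97M-V/def2-TZVP, give or take 2.2 kcal/mol, that span's farthest reach from its median; the margin tells how well the one level can stand in for the other in this class, not how accurate either is. For this step the rule yields -62.3 kcal/mol less 5.1 kcal/mol, that is -67.4 kcal/mol, against -67.7 kcal/mol at ωB97M-V/def2-TZVP, a gap of 0.3 kcal/mol, inside the margin.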